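Let us take this case the way a forecaster had to take it. What could the forecaster see? Only the two drawn molecules, the list of bonds that change, and the question asked. What could it not see? Any number from the calculation.

Start with the structures yourself. The whole step is `[H]/[N:9]=[N:1]\OC.C[CH:8](N)[NH2:5]>>[H]/[N:5]=[C:8](\C)N.CO[NH:1][NH2:9]`, and partner A is `C[CH:8](N)[NH2:5]`, which bears C8, N5, H5 and H8, and partner B is `[H]/[N:9]=[N:1]\OC`, which bears N1 and N9. Look at C8: it carries a methyl group, two amino groups and H8. One of those amino nitrogens is N5, which bears H5. On the other molecule N1 carries the methoxy group and is doubly bonded to N9. Two hydrogens change hands. H8-N1 forms and C8-H8 breaks. H5-N9 forms and N5-H5 breaks. C8-N5 rises to a double bond, and N1-N9 drops to a single bond. Count the reacting atoms round and you find a ring of six.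

How did the forecaster get from there to a barrier? The forecaster reasoned that both hydrogens would move in one cyclic event, one as a proton between nitrogens and the other from carbon with hydride character. It reasoned that the cleavage at carbon should carry the main cost. The two amino groups on C8 were expected to ease that cleavage, so the forecaster expected a climb below that of an unactivated donor. The forecaster also thought that the step should release energy. From that it inferred that C8-H8 would be stretched but still short of its midpoint, and that H8-N1 would still be long. For the position of the transition state as a whole, the forecaster guessed central.

Now to the calculation, geometry before energy. The saddle point shows lengths of 1.18 Å for H8-N1 and 1.53 Å for H5-N9 and 1.53 Å for C8-H8 and 1.13 Å for N5-H5 at the transition state. To judge how far each bond has gone you need a convention: by bond order is meant the Wiberg bond order in the IAO basis, by charge the IAO charge, at B3LYP-D3(BJ)/def2-SVP. With that in hand, H8-N1 has covered 79% of the way to its product bond order at the transition state, and C8-H8 has covered 70% of the way to its product bond order. What about the other hydrogen? H5-N9 has covered 29% of the way to its product bond order, and N5-H5 has covered 28% of the way to its product bond order. Over the whole set, the four forming and breaking bonds have made 52% of their change in bond order on average. Which way does charge go? Partner A has given up 0.37 e of charge at the transition state.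

Then the energies, and again a convention: energies are given in electronic energy at ωB97M-V/def2-TZVP//B3LYP-D3(BJ)/def2-SVP in the gas phase, unless something else is named, and a barrier is counted from the complex of the two partners. How high is the climb? The calculation gives a barrier of 49.1 kcal/mol in electronic energy above the complex of the two partners at ωB97M-V/def2-TZVP//B3LYP-D3(BJ)/def2-SVP in the gas phase. Across the step it gives a reaction energy of -7.5 kcal/mol in electronic energy between the minima at the two ends of the path at ωB97M-V/def2-TZVP//B3LYP-D3(BJ)/def2-SVP in the gas phase. You can also ask what bending each molecule into its saddle-point shape costs: the electronic distortion energy of partner B at B3LYP-D3(BJ)/def2-SVP in the gas phase, 11.1 kcal/mol, is smaller than that of partner A, 44.9 kcal/mol.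

That leaves the verdicts, item by item. On the position of the saddle point: the blind forecast that the transition state would be central holds: the saddle point is central. On the forming bond to N1: the blind forecast of 1.42 Å for H8-N1 at the transition state came out 0.24 Å too long. On the breaking bond at C8: the forecast of 1.30 Å for C8-H8 came out 0.23 Å too short. On the height of the climb: the blind forecast of 22.0 kcal/mol for the barrier in electronic energy above the complex of the two partners at ωB97M-V/def2-TZVP//B3LYP-D3(BJ)/def2-SVP in the gas phase came out 27.1 kcal/mol too low.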